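One position changes in this series: the group on the methylene carbon next to the triple bond of the alkyne partner. Seven groups are tried there: methoxycarbonyloxy in `C#CCOC(=O)OC`, methoxymethyl in `C#CCCOC`, ethoxy in `C#CCOCC`, oxazol-2-yl in `C#CCc1ncco1`, difluoromethyl in `C#CCC(F)F`, trifluoromethyl in `C#CCC(F)(F)F` and 3-furyl in `C#CCc1ccoc1`. The other partner stays the same throughout: `C[N+:2](=[CH2:4])[CH2-:5]`.

Drawn for the methoxycarbonyloxy member, with labels on the reacting atoms, the change is `C[N+:2](=[CH2:4])[CH2-:5].COC(=O)OC[C:6]#[CH:8]>>COC(=O)OC[C:6]1=[CH:8][CH2:4][N:2](C)[CH2:5]1`. All seven members share it. In the constant partner, N2 carries a methyl group and a plus charge, C4 is double-bonded to N2, and C5 is the carbon with the minus charge. The alkyne brings C6, the inner carbon that carries the chain, and C8, the end carbon that carries a hydrogen. Two bonds form, C4-C8 and C5-C6, and the reacting atoms make a ring of five: N2, C4, C8, C6 and C5. C4-N2 drops to a single bond, and C8-C6 drops to a double bond. Both charges disappear from the drawing, and C4 and C5 end up as ring methylenes on either side of the nitrogen.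

Where does the varied group sit relative to all this? In every member one methylene carbon stands between the group and C6. The group is therefore outside the new ring, and in the product it hangs from C6 on that methylene. The seven products are the same ring with a different chain.

The atom that meets the methylene sorts the groups into three sets. Methoxycarbonyloxy and ethoxy join through an oxygen. Methoxymethyl, difluoromethyl and trifluoromethyl join through a saturated carbon, which carries the methoxy oxygen in the first, two fluorines in the second and three in the third. Oxazol-2-yl and 3-furyl join through a carbon of a five-membered ring that contains oxygen. In oxazol-2-yl the attached carbon sits between the ring oxygen and a ring nitrogen, and in 3-furyl it has no direct bond to the ring oxygen.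

The drawings take a chemist this far and leave the useful questions open. How high is the barrier for each chain? Do the bonds at the reacting carbons respond to the group? Which other quantity moves with the barrier?

Start with the barriers. What follows is electronic energy at ωB97M-V/def2-TZVP on geometries from B3LYP-D3(BJ)/def2-SVP in the gas phase, with each barrier counted from the separated molecules, wherever nothing else is named. The lowest barrier in electronic energy above the separated molecules at ωB97M-V/def2-TZVP//B3LYP-D3(BJ)/def2-SVP in the gas phase in the series is -3.7 kcal/mol, for the methoxycarbonyloxy member. The highest barrier in electronic energy above the separated molecules at ωB97M-V/def2-TZVP//B3LYP-D3(BJ)/def2-SVP in the gas phase in the series is 0.4 kcal/mol, for the methoxymethyl member. The series covers a range of 4.1 kcal/mol between the lowest and the highest value of the barrier in electronic energy above the separated molecules at ωB97M-V/def2-TZVP//B3LYP-D3(BJ)/def2-SVP in the gas phase in the series. For the ethoxy and oxazol-2-yl groups, the barrier in electronic energy above the separated molecules at ωB97M-V/def2-TZVP//B3LYP-D3(BJ)/def2-SVP in the gas phase for the oxazol-2-yl member, -2.4 kcal/mol, is lower than that for the ethoxy member, -1.0 kcal/mol. With fluorine on the chain, the barrier in electronic energy above the separated molecules at ωB97M-V/def2-TZVP//B3LYP-D3(BJ)/def2-SVP in the gas phase for the difluoromethyl member, -1.1 kcal/mol, and that for the trifluoromethyl member, -1.6 kcal/mol, are about the same. The 3-furyl group gives a barrier for the 3-furyl member of -1.2 kcal/mol in electronic energy above the separated molecules at ωB97M-V/def2-TZVP//B3LYP-D3(BJ)/def2-SVP in the gas phase.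

Now look at the transition state itself. The charges are IAO charges and the bond orders are of Wiberg's kind, in the IAO basis, at B3LYP-D3(BJ)/def2-SVP. How far have the two new bonds come, and is one of them further along than the other in any member? The transition state is early in all seven members. The two gaps across which the ring closes can be read member by member. C5-C6 at the transition state of the methoxycarbonyloxy member, 2.60 Å, is longer than C4-C8, 2.56 Å, and at the transition state of the methoxycarbonyloxy member, C4-C8 and C5-C6 are about equally far along. C4-C8 at the transition state of the methoxymethyl member, 2.54 Å, and C5-C6, 2.52 Å, are about the same, and C4-C8 at the transition state of the ethoxy member, 2.55 Å, and C5-C6, 2.57 Å, are about the same. With fluorine on the chain, C4-C8 at the transition state of the difluoromethyl member, 2.55 Å, and C5-C6, 2.54 Å, are about the same, and C4-C8 at the transition state of the trifluoromethyl member, 2.55 Å, and C5-C6, 2.57 Å, are about the same. With a ring on the chain, C4-C8 at the transition state of the oxazol-2-yl member, 2.53 Å, and C5-C6, 2.54 Å, are about the same, and C5-C6 at the transition state of the 3-furyl member, 2.51 Å, is shorter than C4-C8, 2.55 Å. C4-C8 and C5-C6 are about equally far along at the transition state of the 3-furyl member.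

What charge sits at the same moment on C8, the alkyne end that meets C4? The calculation puts -0.24 e on C8 at the transition state of the methoxycarbonyloxy member and -0.27 e on C8 at the transition state of the methoxymethyl member. Beside them stand -0.26 e on C8 at the transition state of the ethoxy member and -0.25 e on C8 at the transition state of the oxazol-2-yl member. The remaining three are -0.26 e on C8 at the transition state of the difluoromethyl member, -0.24 e on C8 at the transition state of the trifluoromethyl member and -0.27 e on C8 at the transition state of the 3-furyl member.

Now the finished rings. Closing the ring gives a reaction energy of -90.0 kcal/mol in electronic energy between the separate, relaxed molecules of the two sides at ωB97M-V/def2-TZVP//B3LYP-D3(BJ)/def2-SVP in the gas phase for the methoxycarbonyloxy member. Alongside it stand a reaction energy of -85.5 kcal/mol in electronic energy between the separate, relaxed molecules of the two sides at ωB97M-V/def2-TZVP//B3LYP-D3(BJ)/def2-SVP in the gas phase for the methoxymethyl member and a reaction energy of -89.0 kcal/mol in electronic energy between the separate, relaxed molecules of the two sides at ωB97M-V/def2-TZVP//B3LYP-D3(BJ)/def2-SVP in the gas phase for the ethoxy member. The oxazol-2-yl group comes with a reaction energy of -89.2 kcal/mol in electronic energy between the separate, relaxed molecules of the two sides at ωB97M-V/def2-TZVP//B3LYP-D3(BJ)/def2-SVP in the gas phase for the oxazol-2-yl member. Fluorine on the chain gives a reaction energy of -88.0 kcal/mol in electronic energy between the separate, relaxed molecules of the two sides at ωB97M-V/def2-TZVP//B3LYP-D3(BJ)/def2-SVP in the gas phase for the difluoromethyl member and a reaction energy of -89.3 kcal/mol in electronic energy between the separate, relaxed molecules of the two sides at ωB97M-V/def2-TZVP//B3LYP-D3(BJ)/def2-SVP in the gas phase for the trifluoromethyl member. The 3-furyl group comes with a reaction energy of -88.4 kcal/mol in electronic energy between the separate, relaxed molecules of the two sides at ωB97M-V/def2-TZVP//B3LYP-D3(BJ)/def2-SVP in the gas phase for the 3-furyl member.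

Does the reaction energy go along with the barrier here?

Among the seven members, in every pair that differs in both, the lower barrier in electronic energy above the separated molecules at ωB97M-V/def2-TZVP//B3LYP-D3(BJ)/def2-SVP in the gas phase goes with the lower reaction energy between the separate, relaxed molecules of the two sides; in five further pairs the barrier differs though the reaction energy does not.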